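`NC(=O)[C:3]1=[CH:6][CH2:2][CH2:7]1`

Start with what sits on the reacting atoms, as you can read it off the drawing: a carboxamide group stands on C3, while C6, its partner in the ring double bond, carries one hydrogen and no group at all. Here is the step as drawn: `NC(=O)[C:3]1=[CH:6][CH2:2][CH2:7]1>>NC(=O)[C:3]([CH:6]=[CH2:2])=[CH2:7]`. The step drawn here, read from left to right, is an electrocyclic ring opening of a cyclobutene.

So what exactly is the reactant, `NC(=O)[C:3]1=[CH:6][CH2:2][CH2:7]1`? You have a ring of four carbons, and if you walk around it you meet C3, C6, C2 and C7 in that order. C3 and C6 share the double bond of the ring. C2 and C7 are methylene carbons, each with two hydrogens, and they are joined to each other by a single bond. C2 is also bonded to C6, and C7 closes the ring by its single bond to C3. That makes C3 the fully substituted ring carbon: it has the carboxamide group, C6 and C7 as its neighbours.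

Which bond is lost? C2-C7 breaks, and no other bond breaks in this step. And the remaining ring bonds? C2-C6 rises to a double bond. C3-C7 rises to a double bond. C6-C3 drops to a single bond. No hydrogen changes its carbon, and no bond inside the carboxamide group changes.

What do you have at the end? The product, `[CH2:2]=[CH:6][C:3](=[CH2:7])C(N)=O`, is an open-chain diene with no ring left, and C2 and C7 now stand as its two terminal methylene carbons, each held by a new double bond.

Electronic energies in the gas phase, barriers from the reactant at its lowest located minimum; both levels on geometries from B3LYP-D3(BJ)/def2-SVP. This step's barrier is 36.1 kcal/mol at M06-2X/def2-TZVP and 36.4 kcal/mol at ωB97M-V/def2-TZVP: it moves by +0.3 kcal/mol. In its class, 208 steps computed alike, the same change comes to +0.3 kcal/mol in the median and to between 0.0 kcal/mol and +0.9 kcal/mol in eight of ten: this step lies inside that span. A small median move, +0.3 kcal/mol: on a next step of this class computed alike allow for 0.6 kcal/mol around the barrier at M06-2X/def2-TZVP with the median added: so near the sum came to the barrier at ωB97M-V/def2-TZVP in eight of ten or more of these steps. Tried on this step: 36.4 kcal/mol expected, 36.4 kcal/mol found at ωB97M-V/def2-TZVP: off by 0.0 kcal/mol, inside the allowance.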